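Let us look at what is on the board before we ask anything of the calculation. The nitrone `CC(=O)/[CH:4]=[N+:3](/C)[O-:2]` has an acetyl group and a hydrogen on C4, a methyl group on N3, and O2 bonded to N3 as its formally negative end. N3 carries the formal positive charge, and C4 is double-bonded to it. Its partner `FC(F)[C:5]#[CH:7]` is a terminal alkyne: C7 bears the hydrogen, and C5 bears the difluoromethyl group.

C4 and O2 are the ends of the nitrone that have to reach the alkyne, and the alkyne offers two carbons, so there are two ways to join them. Each way makes two new bonds and a five-membered ring containing N3 and O2, and in each C4-N3 drops to a single bond and C5-C7 drops from a triple to a double bond. On the substituted carbon at oxygen path, C4-C7 forms and O2-C5 forms: `CC(=O)/[CH:4]=[N+:3](/C)[O-:2].FC(F)[C:5]#[CH:7]>>CC(=O)[C@@H:4]1[N:3](C)[O:2][C:5](C(F)F)=[CH:7]1`. The difluoromethyl group ends up on the ring carbon next to O2. On the substituted carbon at carbon path, C4-C5 forms and O2-C7 forms: `CC(=O)/[CH:4]=[N+:3](/C)[O-:2].FC(F)[C:5]#[CH:7]>>CC(=O)[C@@H:4]1[N:3](C)[O:2][CH:7]=[C:5]1C(F)F`. Here the difluoromethyl group stands on the ring carbon next to C4, and C7 with its hydrogen is bonded to O2.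

We have a blind forecast to weigh at this fork. The forecaster reasoned that the acetyl group would pull electron density out of the dipole and leave C4 as the electrophilic end. O2 should stay the nucleophilic end. The forecaster thought that the two fluorines would deplete C5 and leave C7 with the larger share of the occupied density, which is probably mistaken, since a fluoroalkyl group usually makes the far carbon, here C7, the electrophilic end. On the forecaster's premise, polarity should then join C7 to C4 and C5 to O2. The forecaster pictured the difluoromethyl group next to the acetyl group and the nitrogen methyl on the substituted carbon at carbon path. It thought that the place beside O2 would be roomier. The forecaster expected that the substituted carbon at oxygen path would have the lower barrier.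

The level is ωB97M-V/def2-TZVP//B3LYP-D3(BJ)/def2-SVP in the gas phase, the energies are given in electronic energy and a barrier is counted from the separated molecules, unless something else is named. Now to the barriers. The blind forecast that the substituted carbon at oxygen path would have the lower barrier does not hold: the barrier in electronic energy above the separated molecules at ωB97M-V/def2-TZVP//B3LYP-D3(BJ)/def2-SVP in the gas phase on the substituted carbon at oxygen path, 8.7 kcal/mol, and that on the substituted carbon at carbon path, 7.9 kcal/mol, are about the same.

Let us walk each path to its transition state. At both, the reacting atoms form a ring of five atoms, and the acetyl group is s-trans, its carbonyl oxygen on the side of its bond to C4 away from the double bond C4-N3. The forming bonds are our next question. The optimised structures have lengths of 2.17 Å for C4-C7 and 2.08 Å for O2-C5 at the transition state of the substituted carbon at oxygen path, and lengths of 2.22 Å for C4-C5 and 2.03 Å for O2-C7 at the transition state of the substituted carbon at carbon path.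

Now we put the two barriers beside each other. The barrier in electronic energy above the separated molecules at ωB97M-V/def2-TZVP//B3LYP-D3(BJ)/def2-SVP in the gas phase of the substituted carbon at carbon path and that of the substituted carbon at oxygen path lie 0.8 kcal/mol apart, which counts as about the same. Where does that leave the fork? The substituted carbon at carbon path and the substituted carbon at oxygen path lie too close to name a winner.

Next we ask how far the bonds have come at these saddle points, and we need a yardstick for that: the bond orders are of Wiberg's kind, in the IAO basis, at B3LYP-D3(BJ)/def2-SVP. At the transition state of the substituted carbon at carbon path, O2-C7 and C4-C5 are about equally far along. For the position on the path, the transition state is early in both paths. Then we compare the two saddle points directly: the two paths are about the same in the mean share of their change in bond order that the two forming bonds have made and the synchronicity, all at the transition state.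

That leaves the products, `CC(=O)[C@H]1C=C(C(F)F)ON1C` and `CC(=O)[C@H]1C(C(F)F)=CON1C`. For this pair, the reaction energy in electronic energy between the separate, relaxed molecules of the two sides at ωB97M-V/def2-TZVP//B3LYP-D3(BJ)/def2-SVP in the gas phase on the substituted carbon at carbon path, -55.1 kcal/mol, is lower than that on the substituted carbon at oxygen path, -52.8 kcal/mol. We end at the level that gave the geometries, where the barrier in electronic energy above the separated molecules at B3LYP-D3(BJ)/def2-SVP in the gas phase on the substituted carbon at carbon path, 3.9 kcal/mol, is lower than that on the substituted carbon at oxygen path, 5.3 kcal/mol.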